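Every bond stays in place on both sides of this step, and both ring systems keep their atoms. Start and end are drawn alike. Here is my molecule: `c1(ccc2c(n[c:9]([NH2:10])[c:2](-[c:4]3[n:8](cc[n:6]3)[CH3:5])[cH:7]2)c1)N(C)C`. I look for what can move. The single bond C4-C2 joins the imidazole ring to the quinoline, and that is my axis. The motion is a biaryl-type turn through the plane. The dimethylamino group sits on the benzene ring of the quinoline, far from the axis, and I set it aside. I name the atoms that flank the bond. Next to the axis, C9 bears an amino group, C7 bears a hydrogen, N8 bears a methyl group and N6 is bare. Energies and structures rest on OrbMol v2, a neural network potential.

The forecaster fixed first on the amino group on C9, reasoning that it donated H10 to the lone pair of N6 and closed a six-membered ring through N10, C9, C2 and C4, which held the start near coplanarity with help from conjugation between the rings. On the other edge it saw the methyl on N8 pressing against H7 on C7, a mild contact that the splayed outer angles of the five-membered ring eased but could not remove in the flat form. It settled on a compromise, a modest twist in which the hydrogen bond bent but survived and the amino group tilted to follow N6. Turning the imidazole ring to the perpendicular, it reasoned, broke the hydrogen bond and lost conjugation, yet that was not the summit. The summit, in its view, lay at the opposite flat crossing, with the methyl on N8 pressed directly against the amino group on C9 and N6 facing H7. It granted that bending rings and a tilting amino group softened that contact, but it still placed the highest point of the turn there.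

Now I walk the computed path. In the flat form N8 lines up with C7, and N6 with C9. The torsion N8-C4-C2-C9 measures 180° at the transition state. The passage with N8 facing C9 was not computed. I take the twist first. The twist of one ring against the other moves from about 40° through 0° at the saddle point to about 40°. On the twist at the start the forecaster said 25°, which is about 15° too narrow. Next I check the axis and its angle. At the start C4-C2 is 1.47 Å, at the saddle point 1.48 Å, at the end 1.47 Å. At the start the angle N8-C4-C2 is 124°, at the transition state 127°, at the end 124°. I look away from the axis for a moment, to the amino group. A turn about C9-N10 comes with the motion. Now I look across both edges. On the edge where N8 faces C7, the closest contact at the transition state is H5···H7 at 2.08 Å. On the edge where N6 faces C9, the closest contact at the transition state is N6···H10 at 1.90 Å. Then I come to the energy. Counting starts at the starting form, in gas-phase electronic energy. The turn costs a barrier of 3.1 kcal/mol. The barrier rests on one initial conformer. On the barrier the forecaster offered 14.0 kcal/mol, which is 10.9 kcal/mol too high. I compare the two ends of the path. The end minus the start comes to 0.1 kcal/mol, and the two count as level. The potential approximates ωB97M-V in def2-TZVPD.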